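What did the forecaster have to go on? It had two drawn reactants, `C/[CH:6]=[C:1](/C)N` and `[H]/N=[CH:9]\[O:3]C`, the drawn product `[H]/N=[CH:9]\[C:1](C)(N)[CH:6](C)[O:3]C`, and the list of bonds that change. It had no geometry of the saddle point and no energy.

What do the drawings alone say? C9-C1 forms and O3-C6 forms, while C9-O3 breaks. C1-C6, drawn double in the reactant, drops to a single bond in the product. C1 bears an amino group and a methyl group, and O3 bears a methyl group. The reacting atoms C9, C1, C6 and O3 make up a ring of four atoms at the transition state.

How did the forecaster arrive at a barrier? The forecaster reasoned that adding a single bond over a double bond through so small a ring should be geometrically awkward and electronically unfavourable. It thought that the amino group would make C6 the nucleophilic carbon, so that C9 would be expected to bond there and not at C1. The forecaster argued that the amino group could steady positive charge at C1 but not at C6, where the oxygen would have to arrive. The forecaster concluded that the polarity of the alkene would therefore give the barrier scant help. It also assumed that C9-O3 would have to be stretched a good deal, and that the driving force would be slight.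

How did it picture the transition state? The forecaster expected the carbon-carbon bond to be fairly developed and the oxygen to stand at a greater distance from C6. It judged that both forming bonds would be beyond their final lengths while the breaking bond would be clearly stretched, so it guessed a central transition state.

The RGD1 data set reports no path followed from this saddle point at a DFT level; it assigned the saddle point to this reaction with a trained classifier. The saddle point and the energies are the set's: electronic energies at B3LYP-D3/TZVP in the gas phase, each side as the set optimised it, each molecule on its own. Ours, at B3LYP-D3(BJ)/def2-SVP on the set's geometries, are the bond orders (Wiberg, IAO basis) and the IAO charges.

Where does the new carbon-carbon bond stand? The optimised saddle point has C9-C1 at 1.84 Å at the transition state, and the forecast of 1.95 Å for C9-C1 was 0.11 Å too long, which counts as a hit.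

And the oxygen? The same structure shows O3-C6 at 2.00 Å. For this distance, the forecast of 2.10 Å for O3-C6 was 0.10 Å too long, which counts as a hit. The breaking bond appears with C9-O3 at 1.67 Å.

How far have the bonds come? In terms of bond order, C9-C1 stands at 58% of its change in bond order, and O3-C6 stands at 35% of its change in bond order. For the breaking bond, C9-O3 stands at 45% of its change in bond order. Over all of them, the three forming and breaking bonds have made 46% of their change in bond order on average. The blind forecast that the transition state would be central holds: the transition state is central.

What do the two sides differ by? The data set's energies yield a reaction energy that comes to -6.1 kcal/mol. The way back meets a reverse barrier above the product that comes to 69.4 kcal/mol.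

How high is the forward climb? The calculation finds a barrier of 63.3 kcal/mol above the separate reactants; the blind forecast of 75.0 kcal/mol for the barrier was 11.7 kcal/mol too high.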